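In `C[Si](C)(C)O[C:5]([CH:9]=[CH2:2])=[CH2:4].FC[CH:3]=[O:1]>>C[Si](C)(C)O[C:5]1=[CH:9][CH2:2][C@@H:3](CF)[O:1][CH2:4]1`, a trimethylsilyloxy group sits on C5, the atom next to the methylene end C4. C5 is also bonded to C9, which carries the second methylene end, C2. In the other molecule, the aldehyde carbon C3 bears a fluoromethyl group and is double-bonded to O1.

As drawn, from left to right, this step is a hetero-Diels-Alder reaction of a diene with a heterodienophile.

Which bonds change between the two sides as drawn? C2-C3 forms, and C4-O1 forms as well, closing a six-membered ring in the product that holds O1. C5-C4, C2-C9 and C3-O1 each drop to a single bond. C9-C5 rises to a double bond, and the trimethylsilyloxy group stays on C5.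

What lies between the two sides? The calculation locates a saddle point at which the reacting atoms form a ring of six atoms, with an endo shape. That saddle point and the minima on both sides were optimised at B3LYP-D3(BJ)/def2-SVP. Every other level here is a single point on those geometries.

How high is the barrier at the geometry's own level, and what number does each single point attach to the same saddle point? The level is B3LYP-D3(BJ)/def2-SVP in the gas phase, the energies are given in electronic energy and a barrier is counted from the separated molecules, unless something else is named. The step has a barrier of 17.7 kcal/mol at B3LYP-D3(BJ)/def2-SVP in the gas phase, in electronic energy, above the separated molecules. The first single point brings a barrier of 20.2 kcal/mol at M06-2X/6-31G(d)//B3LYP-D3(BJ)/def2-SVP in the gas phase, in electronic energy, above the separated molecules. The second single point brings a barrier of 26.1 kcal/mol at ωB97X-D/def2-TZVP//B3LYP-D3(BJ)/def2-SVP in the gas phase, in electronic energy, above the separated molecules.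

What about the two ends of the step, with the saddle point left aside? On the same structures, the step has a -29.2 kcal/mol reaction energy at B3LYP-D3(BJ)/def2-SVP in the gas phase, in electronic energy, between the separate, relaxed molecules of the two sides. The first single point brings a -36.3 kcal/mol reaction energy at M06-2X/6-31G(d)//B3LYP-D3(BJ)/def2-SVP in the gas phase, in electronic energy, between the separate, relaxed molecules of the two sides. The second single point brings a -28.1 kcal/mol reaction energy at ωB97X-D/def2-TZVP//B3LYP-D3(BJ)/def2-SVP in the gas phase, in electronic energy, between the separate, relaxed molecules of the two sides.

How far does each single-point barrier stand from the barrier at the geometry's own level? Taking the levels in the same order, from B3LYP-D3(BJ)/def2-SVP to M06-2X/6-31G(d)//B3LYP-D3(BJ)/def2-SVP the barrier, counted from the separated molecules, rises by 2.5 kcal/mol; both barriers are in electronic energy in the gas phase. For the remaining level, from B3LYP-D3(BJ)/def2-SVP to ωB97X-D/def2-TZVP//B3LYP-D3(BJ)/def2-SVP the barrier, counted from the separated molecules, rises by 8.4 kcal/mol; both barriers are in electronic energy in the gas phase.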